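`CC/[CH:3]=[N+:2](\C)[CH2-:1].CC(C)[C:5]#[CH:8]`

Bonds to make: C3-C5 and C1-C8, both new, as drawn in `CC/[CH:3]=[N+:2](\C)[CH2-:1].CC(C)[C:5]#[CH:8]>>CC[C@@H:3]1[N:2](C)[CH2:1][CH:8]=[C:5]1C(C)C`. No bond is drawn as breaking outright, but C3-N2 drops to a single bond, and C5-C8, triple in the alkyne, stands as a double bond in the ring.

Atoms, for my own later use. In the ylide `CC/[CH:3]=[N+:2](\C)[CH2-:1]`, C1 is the methylene end with the formal negative charge, N2 carries the formal positive charge and a methyl group, and C3 is doubly bonded to N2 and carries one hydrogen and an ethyl group. In the alkyne `CC(C)[C:5]#[CH:8]`, C5 carries the isopropyl group and C8 carries the terminal hydrogen. C1 is joined to C8 in the product and C3 to C5, so the ethyl and isopropyl groups end up on neighbouring ring atoms. The ring in the product has five atoms: C3, N2, C1, C8 and C5. There N2 has three single bonds, to C1, to C3 and to its methyl group, and both formal charges are gone. C8 keeps its hydrogen and has a bond to C1 and the double bond to C5. C5 keeps its isopropyl group and has the new bond to C3. C3 is a stereocentre in the product.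

As drawn, from left to right, this step is a 1,3-dipolar cycloaddition of an azomethine ylide to an alkyne.

Ground rules for the numbers: the level is B3LYP-D3(BJ)/def2-SVP in the gas phase, the energies are given in electronic energy and a barrier is counted from the complex of the two partners, unless something else is named. Likewise, the charges are IAO charges and the bond orders are of Wiberg's kind, in the IAO basis.

Two atom pairs to watch along the way: C3 with C5, and C1 with C8. 2% into the stretch of the path in which the bonds change, the electronic energy at B3LYP-D3(BJ)/def2-SVP in the gas phase stands at 1.3 kcal/mol above the complex of the two partners; C3-C5 is 2.85 Å long (bond order 0.07), C1-C8 is 2.82 Å long (0.08).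

How high is the barrier? The calculation gives a barrier that comes to 2.5 kcal/mol above the complex of the two partners, in electronic energy at B3LYP-D3(BJ)/def2-SVP in the gas phase. The second level gives a barrier that comes to 3.4 kcal/mol above the complex of the two partners, in electronic energy at ωB97M-V/def2-TZVP//B3LYP-D3(BJ)/def2-SVP in the gas phase.

Where does the transition state lie? The transition state lies at 24% of the stretch of the path in which the bonds change.

How far have the two forming bonds come there? The two forming bonds have made 16% of their change in bond order at the transition state, on average: by that measure (under 40% early, over 60% late) it is early; where it lies on the way, in per cent of the stretch, is another measure. Along the path the bonds change in one stage.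

Back to the same pairs, C3 with C5 and C1 with C8: 74% into the stretch of the path in which the bonds change, the electronic energy at B3LYP-D3(BJ)/def2-SVP in the gas phase stands at 30.8 kcal/mol below the complex of the two partners; C3-C5 is 2.04 Å long (bond order 0.73), C1-C8 is 1.83 Å long (0.83).

The path goes on beyond the point at 74% of that stretch: the energy there is still 46.9 kcal/mol above the minimum at the product end of the path. The step as drawn has a reaction energy that comes to -77.7 kcal/mol between the minima at the two ends of the path, in electronic energy at B3LYP-D3(BJ)/def2-SVP in the gas phase.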